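`N#Cc1cccc([C:3]2=[CH:2][CH2:9][N:8]=[N:1][CH2:4]2)c1`

Two bonds break in this step, C9-N8 and C4-N1, and no new connection appears between atoms that were apart. The other changes are changes of bond order: C9-C2 rises to a double bond, C3-C4 rises to a double bond, N1-N8 rises to a triple bond, and C2-C3 drops to a single bond. The reactant `N#Cc1cccc(C2=CCN=NC2)c1` is a six-membered ring with two adjacent ring nitrogens and a benzene ring, itself bearing the cyano group, as its one substituent. Opening that ring gives `N#N` and the open-chain `C=CC(=C)c1cccc(C#N)c1`.

What is open concerns a single saddle point. How high is its barrier? From which starting point is that barrier counted? And what becomes of the number when the energy is evaluated differently on the same structures?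

A number needs a convention, and here it is this: energies are given in electronic energy at ωB97M-V/def2-TZVP//B3LYP-D3(BJ)/def2-SVP in the gas phase, unless something else is named, and a barrier is counted from the reactant at its lowest located minimum. For the ring opening, the calculation finds a barrier in electronic energy above the reactant at its lowest located minimum at ωB97M-V/def2-TZVP//B3LYP-D3(BJ)/def2-SVP in the gas phase that comes to 12.7 kcal/mol.

The starting point comes next. The step begins from one molecule, and the path of the step has a minimum at its reactant end. That minimum serves as a starting point of its own, and from it comes a barrier in electronic energy above the minimum at the reactant end of the path at ωB97M-V/def2-TZVP//B3LYP-D3(BJ)/def2-SVP in the gas phase that comes to 12.7 kcal/mol.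

The level of theory is the second thing on the table. With the saddle point and the minima on both sides kept as optimised at B3LYP-D3(BJ)/def2-SVP, the barrier in electronic energy above the reactant at its lowest located minimum in the gas phase comes to 9.8 kcal/mol at B3LYP-D3(BJ)/def2-SVP, 12.2 kcal/mol at M06-2X/6-31G(d), 13.8 kcal/mol at PBE0-D3(BJ)/def2-SVP, 15.4 kcal/mol at ωB97X-D/def2-SVP and 12.7 kcal/mol at ωB97M-V/def2-TZVP. Each entry can also be set against the level that supplied the geometries. Taking these one at a time, going from B3LYP-D3(BJ)/def2-SVP to M06-2X/6-31G(d)//B3LYP-D3(BJ)/def2-SVP, in electronic energy in the gas phase, raises the barrier, counted from the reactant at its lowest located minimum, by 2.5 kcal/mol. In the same way, going from B3LYP-D3(BJ)/def2-SVP to PBE0-D3(BJ)/def2-SVP//B3LYP-D3(BJ)/def2-SVP, in electronic energy in the gas phase, raises the barrier, counted from the reactant at its lowest located minimum, by 4.1 kcal/mol. For the third comparison of this kind, going from B3LYP-D3(BJ)/def2-SVP to ωB97X-D/def2-SVP//B3LYP-D3(BJ)/def2-SVP, in electronic energy in the gas phase, raises the barrier, counted from the reactant at its lowest located minimum, by 5.6 kcal/mol.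

The medium comes last, with two continuum models for each of two solvents. For the first solvent, going from the gas phase to a conductor-like polarizable continuum model of toluene at B3LYP-D3(BJ)/def2-SVP, in electronic energy, raises the barrier, counted from the reactant at its lowest located minimum, by 1.1 kcal/mol, and going from the gas phase to the SMD (solvation model based on density) continuum model of toluene at B3LYP-D3(BJ)/def2-SVP, in electronic energy, raises the barrier, counted from the reactant at its lowest located minimum, by 1.7 kcal/mol. For the second, going from the gas phase to a conductor-like polarizable continuum model of acetonitrile at B3LYP-D3(BJ)/def2-SVP, in electronic energy, raises the barrier, counted from the reactant at its lowest located minimum, by 2.1 kcal/mol, and going from the gas phase to the SMD (solvation model based on density) continuum model of acetonitrile at B3LYP-D3(BJ)/def2-SVP, in electronic energy, raises the barrier, counted from the reactant at its lowest located minimum, by 2.9 kcal/mol.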